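Both paths you meet today start from one molecule, `Fc1ccccc1[C@@H:9]1[CH2:7][C:1](c2ccccc2)=[N:8]1`, and they change the same bonds. Look at the drawing and you see a four-membered ring. Its atoms are C1, N8, C9 and C7. C1 carries the phenyl group and a double bond to N8, and C9 carries the fluorophenyl group. What must happen when this ring opens? C7-C9 breaks. C7-C1 rises to a double bond, N8-C9 rises to a double bond, and C1-N8 drops to a single bond. One ring bond breaks, then, and the other three stay, each with a changed order. Which atoms stay linked? C7 stays on C1, C1 stays on N8, and N8 stays on C9, which gives you an open chain. You can follow every labelled atom in `Fc1ccccc1[C@@H:9]1[CH2:7][C:1](c2ccccc2)=[N:8]1>>Fc1ccccc1/[CH:9]=[N:8]/[C:1](c1ccccc1)=[CH2:7]`.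

So where is the fork? N8-C9 gains double-bond character on both paths, and the product carries that double bond as E or as Z. One path ends at the E-imine, `C=C(/N=C/c1ccccc1F)c1ccccc1`, and the other ends at the Z-imine, `C=C(/N=C\c1ccccc1F)c1ccccc1`. The bonds are the same, and the paths go by these two names.

That leaves you with three open questions. How far has C7-C9 stretched at each transition state? How high is each barrier? And what reaction energy does each path have?

We will read the bonds by their order as well as their length, and the bond orders are of Wiberg's kind, in the IAO basis, at B3LYP-D3(BJ)/def2-SVP. Take the E-imine path. Its transition state has C7-C9 at 2.11 Å at the E-imine transition state, and C7-C9 has covered 46% of the way to its product bond order. Now the Z-imine path. Its transition state has C7-C9 at 2.17 Å at the Z-imine transition state, and C7-C9 has covered 48% of the way to its product bond order. Where do these saddle points stand along the way? The transition state is central in both paths.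

Now for the heights. Unless something else is named, an energy here is an electronic energy at ωB97M-V/def2-TZVP on geometries from B3LYP-D3(BJ)/def2-SVP in the gas phase, and a barrier is counted from the reactant at its lowest located minimum. Both paths start from the same reactant, and going from the E-imine path to the Z-imine path raises the barrier in electronic energy above the reactant at its lowest located minimum at ωB97M-V/def2-TZVP//B3LYP-D3(BJ)/def2-SVP in the gas phase by 8.4 kcal/mol, from 32.1 kcal/mol to 40.5 kcal/mol. The E-imine path is favoured over the Z-imine path, of the paths computed.

What sets the two transition states apart? Look at the bond that breaks: C7-C9 at the Z-imine transition state, 2.17 Å, is longer than that bond at the E-imine transition state, 2.11 Å. And how far has its bond order moved at these two points? The share of its change in bond order that C7-C9 has made at the E-imine transition state, 46%, and that at the Z-imine transition state, 48%, are about the same.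

Does the C7-C9 distance at the transition state go along with the barrier here?

In this pair the lower barrier in electronic energy above the reactant at its lowest located minimum at ωB97M-V/def2-TZVP//B3LYP-D3(BJ)/def2-SVP in the gas phase goes with the shorter C7-C9 distance at the transition state.

Now the products. Each path ends at its own imine, and the reaction energy in electronic energy between the separate, relaxed molecules of the two sides at ωB97M-V/def2-TZVP//B3LYP-D3(BJ)/def2-SVP in the gas phase on the E-imine path, -1.1 kcal/mol, is lower than that on the Z-imine path, 3.2 kcal/mol. One last question for you: how far does the gap between the barriers hang on the method? Set the figures you have already seen beside this pair: the barrier in electronic energy above the reactant at its lowest located minimum at B3LYP-D3(BJ)/def2-SVP in the gas phase on the Z-imine path, 35.8 kcal/mol, is higher than that on the E-imine path, 27.8 kcal/mol.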